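Groups first, on the reaction as drawn: `C[S:1]C.Clc1ccc([C:7](=[O:2])[O:8][OH:9])cc1>>C[S:1](C)=[O:9].Clc1ccc([C:7]([OH:2])=[O:8])cc1`. The step drawn here, read from left to right, is an oxidation of a sulfide or thiophene at sulfur by a peracid. On the left, `C[S:1]C` is dimethyl sulfide: S1 carries two methyl groups, has a single bond to each of their carbons, and bears a formal charge of zero. The partner `[O:2]=[C:7]([O:8][OH:9])c1ccc(Cl)cc1` is the peracid. Its benzene ring has six carbons, with chlorine on one of them and the peroxy acid group on the carbon para to it. C7 is the carbon of that group: it is joined to the ring, double-bonded to O2 and single-bonded to O8. From C7 the chain runs on through O8 to O9, with a single bond at each link, and O9 carries H9. O9 is the end oxygen of the chain. So the neighbours of the reacting atoms are the methyl groups at S1 and the aryl ring at C7, and the chlorine stands on a ring carbon that has no label.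

Two bonds form in this step and two break. S1-O9 forms, which attaches the end oxygen of the peroxy chain to sulfur. O9-O8 breaks, and with it the peroxide link is gone. O9-H9 breaks too, and H9-O2 forms, which puts that hydrogen on the oxygen drawn as the carbonyl oxygen of the peracid. Two further changes sit at C7: C7-O2 drops to a single bond, and O8-C7 rises to a double bond. The bonds of the methyl groups, the ring and the chlorine stay as drawn on both sides. New on the right are the sulfoxide `C[S:1](C)=[O:9]`, with O9 on S1, and the carboxylic acid `[O:8]=[C:7]([OH:2])c1ccc(Cl)cc1`, where C7 bears the hydroxyl oxygen O2 and the carbonyl oxygen O8.

Counted from the separated molecules; in this class two molecules meet at the saddle point; all at B3LYP-D3(BJ)/def2-SVP, geometries and harmonic frequencies too, as ideal gases at 298.15 K and 1 atm each. A Gibbs free energy of activation adds to the electronic barrier the changes in zero-point energy, thermal enthalpy and, times minus the temperature, entropy. The barrier goes from 3.2 kcal/mol in electronic energy to 13.1 kcal/mol in free energy: by +9.9 kcal/mol. The entropy term alone comes to +10.0 kcal/mol: at the saddle point two molecules move as one unit, and free motion has turned into vibration. 69 reactions of the class are counted: their median correction is +10.5 kcal/mol, and four of five run from +9.8 kcal/mol to +11.9 kcal/mol; here it lies inside that range. Among these reactions a correction of +10.5 kcal/mol brought the electronic barrier to the one in free energy, within a margin of 1.4 kcal/mol, in at least four cases in five. For this reaction the sum is 13.7 kcal/mol, the computed barrier 13.1 kcal/mol: a gap of 0.6 kcal/mol, inside the margin.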